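How far can the median of a class stand in for the barrier of one of its members? The question is best put to a single case, starting from its structures.

What does the reactant look like? `N[c:9]1[cH:7][n:2][nH][c:3]1N` is a five-membered ring of three carbons and two adjacent nitrogens. C9 and C3 carry an amino group apiece, C7 carries a hydrogen, and N2 is the ring nitrogen that bears none.

What has become of it in the product? In `N[C:9]1=[CH:7][N:2]2N[C:3]21N` the atoms C3 and N2, which stood across the ring from one another, are joined. C3-N2 forms, and with it the one ring has become two fused rings: a three-membered one made of C3, N2 and the nitrogen between them, and a four-membered one made of C3, C9, C7 and N2. The drawing now places a double bond at C9-C7 and single bonds at C3-C9 and C7-N2. The whole event is `N[c:9]1[cH:7][n:2][nH][c:3]1N>>N[C:9]1=[CH:7][N:2]2N[C:3]21N`.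

To which class does this belong, and over which reactions are its numbers counted? What makes these reactions one class: C3-N2 forms, and C3-C9 and C9-C7 and C7-N2 change their bond order; one reactant molecule; the RGD1 data set, computed anew at B3LYP-D3(BJ)/def2-SVP. Nothing else is shared by rule. The numbers of the class are counted over the 43 reactions of this class from the RGD1 data set that we have computed anew, each with a path of our own that joins its two ends.

How are the energies to be read? By this convention: barriers are counted from the minimum at the reactant end of the path; unless something else is named they are given in electronic energy, in the gas phase, at ωB97M-V/def2-TZVP//B3LYP-D3(BJ)/def2-SVP.

How high do the barriers of the class lie? The middle of the distribution is a median barrier of the class of 95.5 kcal/mol in electronic energy above the minimum at the reactant end of the path. Toward its upper end stands a 90th-percentile barrier of the class of 104.3 kcal/mol. The energy balance of the class is marked by a median reaction energy of the class of 72.7 kcal/mol in electronic energy.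

What does the card say for this reaction, and where did that land? Set against the later calculation, the class card's estimate of 95.5 kcal/mol for the barrier in electronic energy above the minimum at the reactant end of the path at ωB97M-V/def2-TZVP//B3LYP-D3(BJ)/def2-SVP in the gas phase, made without this reaction, came out 5.3 kcal/mol too high.

How good is such an estimate across the class? Tested on its own members, the card shows a mean absolute error of 6.6 kcal/mol for the card's own estimate of the barrier in electronic energy (the median of the other members), each member left out in turn. As a count, for 23% of the members the left-out estimate lies within two kcal/mol of the calculated barrier.

What did the calculation find for this reaction itself? The closure of the small ring has a barrier of 90.2 kcal/mol in electronic energy above the minimum at the reactant end of the path at ωB97M-V/def2-TZVP//B3LYP-D3(BJ)/def2-SVP in the gas phase. From one end of the path to the other, the bicyclic product comes with a reaction energy of 72.0 kcal/mol in electronic energy between the minima at the two ends of the path at ωB97M-V/def2-TZVP//B3LYP-D3(BJ)/def2-SVP in the gas phase. As for the place of the saddle point along the path, the transition state is central.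

How close have C3 and N2 come where the energy peaks? The class offers a median C3-N2 length of 1.88 Å at the transition states of the class and a 10th-percentile C3-N2 length of 1.82 Å. For the present case, the class card's estimate of 1.88 Å for C3-N2 at the transition state, made without this reaction, came out 0.03 Å too long. The optimised saddle point, where the reacting atoms C3 and N2 form a ring of three with the bridging nitrogen, has a C3-N2 distance of 1.85 Å at the transition state.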